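`CS[C:3](=[S:5])[O:9][CH2:4][CH2:2]c1ncco1`

A: Start at C3. It carries a methylthio group, a double bond to S5 and a single bond to O9. O9 is bonded to the methylene carbon C4, and C4 is bonded to C2, which bears an oxazole ring and the hydrogen H2.

B: So S5 and H2 belong to one molecule, with C3, O9, C4 and C2 in the chain between them. What is the step?

A: The whole step is `CS[C:3](=[S:5])[O:9][CH2:4][CH2:2]c1ncco1>>CS[C:3]([SH:5])=[O:9].c1coc([CH:2]=[CH2:4])n1`. The step drawn here, read from left to right, is a Chugaev elimination.

B: Which bonds change as drawn?

A: H2-S5 forms, H2-C2 breaks and C4-O9 breaks. In the same step O9-C3 rises to a double bond, C3-S5 drops to a single bond and C2-C4 rises to a double bond.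

B: What does that leave on the right?

A: Two molecules. One has C3 with its methylthio group, O9 doubly bonded and S5 now carrying the former H2. The other has the oxazole ring on C2, with C2 and C4 joined by a double bond.

B: And the atoms that take part?

A: The calculation has them in a ring of six at the transition state: H2, S5, C3, O9, C4 and C2.

B: Then we can follow the path. What are the terms?

A: Energies are given in electronic energy at B3LYP-D3(BJ)/def2-SVP in the gas phase, unless something else is named, and a barrier is counted from the minimum at the reactant end of the path. Also, the bond orders are of Wiberg's kind, in the IAO basis.

B: What do H2-S5, H2-C2 and C4-O9 look like near the start of the stretch?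

A: At 5% of the stretch of the path in which the bonds change the electronic energy at B3LYP-D3(BJ)/def2-SVP in the gas phase is 17.9 kcal/mol above the minimum at the reactant end of the path, with H2-S5 at 2.17 Å (bond order 0.06), H2-C2 at 1.10 Å (0.85), C4-O9 at 1.52 Å (0.86).

B: Where does the transition state lie?

A: The transition state comes at 54% of the stretch of the path in which the bonds change. Judged by how far the bond changes have come at the transition state, 49% on average (under 40% early, over 60% late), the transition state is central; the per cent of the stretch says where it lies on the way, which is another measure. Along the path the bonds change in one stage.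

B: How high is that saddle point?

A: The climb to it comes out as a 39.1 kcal/mol barrier in electronic energy above the minimum at the reactant end of the path at B3LYP-D3(BJ)/def2-SVP in the gas phase. The same saddle point carries a 45.0 kcal/mol barrier in electronic energy above the minimum at the reactant end of the path at ωB97M-V/def2-TZVP//B3LYP-D3(BJ)/def2-SVP in the gas phase.

B: Turn to H2-S5, H2-C2 and C4-O9 again. Where do they stand on the product side of the saddle point?

A: At 77% of the stretch of the path in which the bonds change the electronic energy at B3LYP-D3(BJ)/def2-SVP in the gas phase is 28.8 kcal/mol above the minimum at the reactant end of the path, with H2-S5 at 1.37 Å (bond order 0.85), H2-C2 at 1.78 Å (0.10), C4-O9 at 2.11 Å (0.13). At 77% of that stretch the path is not yet at its end: the energy there lies 22.2 kcal/mol above the minimum at the product end of the path. The step has a 6.6 kcal/mol reaction energy in electronic energy between the minima at the two ends of the path at B3LYP-D3(BJ)/def2-SVP in the gas phase.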